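Look at `C[C:4]1(C)[O:5][N:8]1C=O` and read off what hangs on the reacting atoms. C4, O5 and N8 make up a three-membered ring. C4 carries two methyl groups. N8 carries a formyl group. O5 has no substituent at all; its only neighbours are the two other ring atoms. Now look at the other side, `C[C:4](C)=[N+:8](C=O)[O-:5]`. The ring is gone: C4-O5 breaks, and C4-N8 rises to a double bond. O5 stays on N8 and is drawn with a negative formal charge, while N8 is drawn with a positive one. The methyl groups and the formyl group stay where they were.

What would you say about this step with nothing but the drawings? A forecaster who saw only the structures tried it. The forecaster pictured the opening as one continuous event with no intermediate, so the path should run in a single stage. On the barrier, the forecaster reasoned that positive character would build on C4 as the ring bond stretches and that the two methyl groups would stabilise it. The forecaster thought the formyl group would work the other way, because it would tie up the lone pair on N8 that has to make the new double bond. It reasoned that a positive nitrogen next to an acyl group would be disfavoured, and it expected the two influences to offset each other roughly. The cost of stretching a ring bond would remain, and from that the forecaster inferred its value for the barrier. On the position of the transition state, the forecaster argued that a step going down in energy should peak somewhat soon, but it thought the carbon-oxygen bond would have to be stretched a good way before the lone pair on N8 could engage. The forecaster concluded that the transition state would be central.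

Now walk along the computed path. Two conventions come ahead of everything else. For the energies: unless something else is named, an energy here is an electronic energy at B3LYP-D3(BJ)/def2-SVP in the gas phase, and a barrier is counted from the minimum at the reactant end of the path. For the bonds: by bond order is meant the Wiberg bond order in the IAO basis.

Where does the ring bond stand on the way up? Keep your eye on the distance between C4 and O5: 25% into the stretch of the path in which the bonds change, the electronic energy at B3LYP-D3(BJ)/def2-SVP in the gas phase stands at 13.6 kcal/mol above the minimum at the reactant end of the path; C4-O5 is 1.63 Å long (bond order 0.79).

Where is the top? The transition state lies at 82% of the stretch of the path in which the bonds change. There the climb comes out as a barrier of 30.8 kcal/mol in electronic energy above the minimum at the reactant end of the path at B3LYP-D3(BJ)/def2-SVP in the gas phase. A single-point energy on the same geometries yields a barrier of 36.6 kcal/mol in electronic energy above the minimum at the reactant end of the path at ωB97M-V/def2-TZVP//B3LYP-D3(BJ)/def2-SVP in the gas phase.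

What does the molecule look like beyond the top, close to the end of the stretch? Look at the same two atoms again: 97% into the stretch of the path in which the bonds change, the electronic energy at B3LYP-D3(BJ)/def2-SVP in the gas phase stands at 28.8 kcal/mol above the minimum at the reactant end of the path; C4-O5 is 2.09 Å long (bond order 0.37).

That leaves the forecast to be checked against the calculation. On the height of the climb, the blind forecast of 27.0 kcal/mol for the barrier in electronic energy above the minimum at the reactant end of the path at B3LYP-D3(BJ)/def2-SVP in the gas phase lies 3.8 kcal/mol under the calculated value. As for where the top sits, the blind forecast that the transition state would be central does not hold: judged by how far the bond changes have come, the transition state is late. The forecast that the path would run in one stage holds: the path has a single stage.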